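The cyclobutyl member is `C/[N:4]=[CH:8]/[C:5](C1CCC1)=[C:6](C)[CH3:7]>>C[NH:4]/[CH:8]=[C:5](/C1CCC1)[C:6](C)=[CH2:7]`, and the trifluoromethyl member is `C/[N:4]=[CH:8]/[C:5](C(F)(F)F)=[C:6](C)[CH3:7]>>C[NH:4]/[CH:8]=[C:5](/C(F)(F)F)[C:6](C)=[CH2:7]`.

Taken from left to right as drawn, each of the two reactions is a [1,5] sigmatropic shift of hydrogen from a methyl group, cis to the imine carbon and facing the lone pair of nitrogen, to the nitrogen of a 1-azadiene, giving a dienamine.

The single change between the two structures is the group on C5: a cyclobutyl group, a four-membered carbon ring bonded through one ring carbon, in the cyclobutyl member, and a trifluoromethyl group, one carbon bearing three fluorine atoms, in the trifluoromethyl member. In each member the left-hand side is the azadiene, a chain that runs N4, C8, C5, C6, with a methyl group on N4 and two methyl groups on C6, one of them C7, which bears H7. The right-hand side is the dienamine, with the chain extended to C7 as a methylene end and with the former H7 on N4. The bond changes are the same in both members. The right-hand side has the new bond H7-N4, and H7-C7 is lost. C7-C6 rises to a double bond, C5-C8 rises to a double bond, C6-C5 drops to a single bond, and C8-N4 drops to a single bond. The changed group stands on C5 on each side, and C5 is itself an atom whose bonds change, being an end of both C5-C8 and C6-C5. N4 and C7, which hold H7 on the two sides, are each two bonds from C5.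

Right-hand side less left-hand side, taken between the reactant and the product, each at its lowest located minimum: that is either member's reaction energy; reactants and products keep their gas-phase structures, and the solvent model is applied to these in a single-point calculation; two reaction energies within 1.0 kcal/mol of each other are too close to call; otherwise the more negative one is named as the lower; neither the kind of energy nor the level changes: each number is an electronic reaction energy at B3LYP-D3(BJ)/def2-SVP.

In the gas phase, 1.5 kcal/mol is computed as the reaction energy of the cyclobutyl member, -2.2 kcal/mol as that of the trifluoromethyl member: the trifluoromethyl member is lower in reaction energy by 3.7 kcal/mol.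

The cyclobutyl member has a reaction energy of 1.1 kcal/mol in a conductor-like polarizable continuum model of acetonitrile, the trifluoromethyl member one of -4.0 kcal/mol, so that the trifluoromethyl member lies 5.1 kcal/mol lower.

On paper, the trifluoromethyl member's reaction forwards and the cyclobutyl member's backwards add up to an exchange, whose energy is the trifluoromethyl member's reaction energy less the cyclobutyl member's.

Putting the conductor-like model of acetonitrile in place of the gas phase shifts the cyclobutyl member's reaction energy by -0.4 kcal/mol and the trifluoromethyl member's by -1.8 kcal/mol; the difference was -3.7 kcal/mol and becomes -5.1 kcal/mol: a change of 1.4 kcal/mol.

From 120 reactions of this class 146 pairs were formed and counted: 0.9 kcal/mol is the median size of a difference's change, 0.7 kcal/mol that of a reaction energy's shift; in eight pairs out of ten the change is 1.9 kcal/mol or less; a lower member is named in the gas phase in 95 pairs; in the conductor-like model of acetonitrile that member stays lower in 87, gives way in none, and the call is too close in 8; this pair was itself counted for the class.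

For a pair of the class that was not counted, the difference in the gas phase is kept as the estimate in the conductor-like model of acetonitrile, with 1.9 kcal/mol either way covering eight cases out of ten; of the 95 ranked pairs the ranking survives in 87; in this class one reaction energy alone shifts no more than a difference changes: 0.7 kcal/mol against 0.9 kcal/mol in the median; what is measured is the change of medium, not the error of the continuum model.

Carried over unchanged, this pair's difference would be off by 1.4 kcal/mol, within the 1.9 kcal/mol allowed; the ranking is the same both times: the trifluoromethyl member lies lower in the gas phase and in the conductor-like model of acetonitrile.

How often such an estimate holds was counted on some computed cases of the class; for further cases it may hold less often.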